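Notes to self on the ring closure `CC(=O)[N-:7][N+:2](C)=[CH2:4].C[C:9]#[CH:5]>>CC(=O)[N:7]1[N:2](C)[CH2:4][C:9](C)=[CH:5]1`. What the forecaster could see: the drawn structures, the list of changing bonds, the level and the medium. What it could not see: any number from the calculation.

First the structures. Partner A is `[CH2:4]=[N+:2](C)[N-:7]C(C)=O`, which bears N2, C4 and N7, and partner B is `[CH:5]#[C:9]C`, which bears C5 and C9. In partner A, the methylene carbon C4 is drawn with a double bond to the positively charged N2, and N2 is joined to N7, which is drawn with the negative charge and carries the acetyl group. In partner B, C9 bears the methyl group and C5 is the end with the hydrogen. C4-C9 forms and N7-C5 forms, so a ring closes. The product `CC(=O)N1C=C(C)CN1C` is a five-membered ring.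

Now the reasoning from structures alone. The forecaster reasoned that the acetyl group spreads out the negative charge on N7 and makes partner A less reactive. It thought the methyl group on C9 would help the alkyne only slightly. Since neither partner looked strongly activated to the forecaster, it expected a moderate electronic barrier, and it expected the joining of two free molecules to add an entropy cost in the free energy. For the geometry, the forecaster pictured the two new contacts as close in length. It expected the contact of N7 with the open end C5 to be the tighter one, and it expected the approach of C4 to the methyl-bearing C9 to be the longer one. The forecaster argued that making two sigma bonds at the cost of two pi bonds should release a lot of energy. The saddle point should therefore come early, with long contacts and both partners still close to their own shapes.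

On to the computed structure, geometry before energies. At the saddle point the carbon-carbon contact appears as C4-C9 measuring 2.18 Å at the transition state. The forecast of 2.30 Å for C4-C9 was 0.12 Å too long, which counts as a hit. The optimised structure has the nitrogen-carbon contact as N7-C5 measuring 2.36 Å. On this second distance, the forecast of 2.18 Å for N7-C5 was 0.18 Å too short. The guess that N7-C5 would be the tighter contact did not hold: C4-C9 is the shorter of the two. For scale, the finished ring has C4-C9 measuring 1.51 Å at the product end of the path and N7-C5 measuring 1.40 Å. The saddle point carries a single imaginary frequency of 396i cm-1, and of the stretching of the two forming bonds in the imaginary mode, C4-C9 makes up 74%.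

How far have the bonds come? A convention is needed here: by bond order is meant the Wiberg bond order in the IAO basis, by charge the IAO charge, at B3LYP-D3(BJ)/def2-SVP. By that count, C4-C9 has covered 33% of the way to its product bond order at the transition state, and N7-C5 has covered 22% of the way to its product bond order. Over both, the two forming bonds have made 27% of their change in bond order on average. The two bonds that give up order stand at C4-N2 with a bond order of 1.39 and C9-C5 with a bond order of 2.52. As to the place of the saddle point on the path, the blind forecast that the transition state would be early holds: the transition state is early.

Energies now, with their convention: what follows is free energy (harmonic, 1 atm) at ωB97M-V/def2-TZVP on geometries from B3LYP-D3(BJ)/def2-SVP in the gas phase wherever nothing else is named, with each barrier counted from the separated molecules. What does it cost to bend the partners into shape? In the calculation, the 14.0 kcal/mol of electronic energy to distort partner A, the 10.2 kcal/mol of electronic energy to distort partner B and the electronic interaction energy of -15.5 kcal/mol between them add up to the barrier of 8.7 kcal/mol in electronic energy above the separated molecules at B3LYP-D3(BJ)/def2-SVP in the gas phase. For the whole reaction the result is a reaction energy in free energy (harmonic, 1 atm) between the separate, relaxed molecules of the two sides at ωB97M-V/def2-TZVP//B3LYP-D3(BJ)/def2-SVP in the gas phase that comes to -44.8 kcal/mol. The climb itself comes out as a barrier in free energy (harmonic, 1 atm) above the separated molecules at ωB97M-V/def2-TZVP//B3LYP-D3(BJ)/def2-SVP in the gas phase that comes to 25.5 kcal/mol. Set against that number, the blind forecast of 28.0 kcal/mol for the barrier in free energy (harmonic, 1 atm) above the separated molecules at ωB97M-V/def2-TZVP//B3LYP-D3(BJ)/def2-SVP in the gas phase was 2.5 kcal/mol too high.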